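`CO[C:2]1=[C:8](C)[C@H:9]2CC[C@@H:5]1[C:6]2=[O:4]`

A methoxy group on C2 and a methyl group on C8 sit on the ring double bond of the ketone in the reaction as drawn: `CO[C:2]1=[C:8](C)[C@H:9]2CC[C@@H:5]1[C:6]2=[O:4]>>CO[C:2]1=[CH:5]CC[CH:9]=[C:8]1C.[C-:6]#[O+:4]`. As drawn, from left to right, this step is a cheletropic loss of carbon monoxide from a cyclic ketone to a diene.

The reactant is a bridged bicyclic ketone. Its six-membered carbon ring runs from C2 to C8, on to C9, through two methylene groups to C5, and back to C2. C5 and C9 are the bridgehead carbons; each bears one hydrogen, and both are stereocentres as drawn. The carbonyl carbon C6 is the one-atom bridge between them: it is bonded to C5, C9 and O4, and carries nothing else. The ketone group therefore sits directly on both bridgeheads, and each bridgehead stands next to one carbon of the double bond: C9 next to C8 with its methyl group, C5 next to C2 with its methoxy group. The two methylene groups link C5 and C9 on the other side of the ring, and none of their bonds changes.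

Two bonds break: C9-C6 and C5-C6. That takes the whole one-atom bridge out as a separate molecule, and C6-O4, a double bond in the ketone, is a triple bond in carbon monoxide. In the same step C9-C8 rises to a double bond, C2-C5 rises to a double bond, and C8-C2 drops to a single bond. The diene `CO[C:2]1=[CH:5]CC[CH:9]=[C:8]1C` keeps the six-membered ring; C5 and C9 are now alkene carbons, each still bearing one hydrogen. The product has no stereocentre.

Counted from the reactant at its lowest located minimum: electronic energies, gas phase, geometries from B3LYP-D3(BJ)/def2-SVP throughout. -0.7 kcal/mol: by so much this step's barrier moves from B3LYP/def2-SVP, 34.3 kcal/mol, to B3LYP-D3(BJ)/def2-SVP, 33.6 kcal/mol. Its class, 378 steps computed alike, has a median of -1.1 kcal/mol for that change, with eight of ten from -1.8 kcal/mol to -0.6 kcal/mol: this step lies inside that span. Add the class's median to a barrier at B3LYP/def2-SVP: in eight of ten or more of these steps the sum lay within 0.7 kcal/mol of the barrier at B3LYP-D3(BJ)/def2-SVP; on a next step of the class allow for as much. Tried on this step: 33.2 kcal/mol expected, 33.6 kcal/mol found at B3LYP-D3(BJ)/def2-SVP: off by 0.4 kcal/mol, inside the allowance.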